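Look with me at what is drawn here: `COC(=O)[C:5]1=[CH:1][CH:2]=[CH:8]C1.FC(F)[CH:7]=[O:3]>>COC(=O)[C@@:5]12C[C@@H:8]([CH:2]=[CH:1]1)[C@@H:7](C(F)F)[O:3]2`. What sits on the reacting atoms? C5 carries the ester group, and it belongs to a five-membered ring in which C5, C1, C2 and C8 make up the two double bonds, with a methylene group closing the ring between C8 and C5. C8 carries only a hydrogen. On the other partner, C7 carries a hydrogen and the difluoromethyl group, and it is double-bonded to O3.

Which bonds must change? You can see that two bonds form: C8-C7 and C5-O3. C7-O3 drops to a single bond. C1-C5 and C8-C2 each drop to a single bond, and C2-C1 rises to a double bond. As drawn, from left to right, this step is a hetero-Diels-Alder reaction of a diene with a heterodienophile.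

The saddle point and the minima on both sides were optimised at B3LYP-D3(BJ)/def2-SVP, and every other level you meet here is a single point on those geometries. At this saddle point the reacting atoms form a ring of six atoms, and its shape is endo, with the difluoromethyl group as the reference group. Two questions are open. How high is the barrier at each level? And how far apart do the levels put it?

Unless something else is named, barriers are counted from the separated molecules and given in electronic energy, in the gas phase, at B3LYP-D3(BJ)/def2-SVP. For the geometry's own level, the calculation gives a 12.0 kcal/mol barrier in electronic energy above the separated molecules at B3LYP-D3(BJ)/def2-SVP in the gas phase. The next single point yields a 12.9 kcal/mol barrier in electronic energy above the separated molecules at M06-2X/6-31G(d)//B3LYP-D3(BJ)/def2-SVP in the gas phase. The remaining single point yields a 15.9 kcal/mol barrier in electronic energy above the separated molecules at ωB97M-V/def2-TZVP//B3LYP-D3(BJ)/def2-SVP in the gas phase.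

What about the product side? Starting again from the geometry's own level, you get a -10.1 kcal/mol reaction energy in electronic energy between the separate, relaxed molecules of the two sides at B3LYP-D3(BJ)/def2-SVP in the gas phase. The next single point yields a -18.1 kcal/mol reaction energy in electronic energy between the separate, relaxed molecules of the two sides at M06-2X/6-31G(d)//B3LYP-D3(BJ)/def2-SVP in the gas phase. The remaining one yields a -13.6 kcal/mol reaction energy in electronic energy between the separate, relaxed molecules of the two sides at ωB97M-V/def2-TZVP//B3LYP-D3(BJ)/def2-SVP in the gas phase.

Now return to the barrier and take the shifts in the same order. What does the next single point do? Set against B3LYP-D3(BJ)/def2-SVP, M06-2X/6-31G(d)//B3LYP-D3(BJ)/def2-SVP moves the barrier, counted from the separated molecules, by 0.9 kcal/mol: the two values count as about the same; both barriers are in electronic energy in the gas phase. And the remaining one? Set against B3LYP-D3(BJ)/def2-SVP, ωB97M-V/def2-TZVP//B3LYP-D3(BJ)/def2-SVP raises the barrier, counted from the separated molecules, by 3.9 kcal/mol; both barriers are in electronic energy in the gas phase.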